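In `[Br:6][C:4][Br:5].O=C1CCC[CH:1]=[CH:3]1>>O=C1CCC[C@@H:1]2[C@:4]([Br:6])([Br:5])[C@H:3]12`, two bromine atoms, Br5 and Br6, sit on C4, a ketone carbonyl group stands next to C3, and a ring methylene group stands next to C1. The step drawn here, read from left to right, is an addition of a singlet carbene to an alkene (cyclopropanation). The left side holds two molecules. One is dibromocarbene, `[Br:6][C:4][Br:5]`, a single carbon atom with two bonds and no hydrogen. The other is cyclohexenone, `O=C1[CH:3]=[CH:1]CCC1`, a ketone with a six-membered ring that contains one carbon-carbon double bond. That double bond joins C1 and C3, and each of these two atoms carries one hydrogen. The right side holds one molecule, `O=C1CCC[C@H]2[C@@H]1C2(Br)Br`, a bicyclic ketone in which a three-membered ring shares one edge with a six-membered ring. Two bonds form, C4-C3 and C4-C1, and they link C4 to both alkene carbons. C1, C3 and C4 are the corners of the new ring. C3-C1 drops to a single bond, and it is the edge that the two rings share. The drawing shows no bond that breaks. The product as drawn has a defined configuration at C1 and C3, which are stereocentres on this side of the step. In this class two molecules become one; a single level serves throughout, B3LYP-D3(BJ)/def2-SVP in the gas phase, for geometries and harmonic frequencies too; for both reaction energies the reactant side's energy is taken off the product side's: a difference between the separate, relaxed molecules of the two sides; free energies are for ideal gases at 298.15 K, each species at 1 atm. This step's reaction energy: -67.0 kcal/mol in electronic energy, -50.2 kcal/mol in free energy; the correction is +16.8 kcal/mol. +13.8 kcal/mol is the entropy term by itself: two freely moving molecules have become one, which trades translation and rotation for vibration; zero-point energy and thermal enthalpy make up the other +3.0 kcal/mol of the correction. Over 22,021 computed steps of every class in which two molecules become one (up to 28 non-hydrogen atoms), the median of the corrections is +18.1 kcal/mol and four in five fall between +16.1 kcal/mol and +19.7 kcal/mol; for a similar step of a class not counted here: add 18.1 kcal/mol to its electronic reaction energy; margin 2.0 kcal/mol. That count is mostly of cycloadditions, though, and a whole class of any kind can lie outside its margin, often at about 15 kcal/mol. Set apart as this class, 134 counted steps show a median correction of +16.7 kcal/mol, with +16.1 kcal/mol to +17.2 kcal/mol for four in five; this step lies inside that range. The finer rule puts the reaction energy in free energy of a further step of the class at its electronic reaction energy plus 16.7 kcal/mol, margin 0.6 kcal/mol (how far that range reaches from its median); both margins are on the correction between the two kinds of energy, neither on the level's own error. The coarser rule, worked on this step, gives -48.9 kcal/mol where the calculation has -50.2 kcal/mol: 1.3 kcal/mol apart, inside the coarser rule's margin of 2.0 kcal/mol. The class's rule on this step: -67.0 kcal/mol plus 16.7 kcal/mol gives -50.3 kcal/mol, 0.1 kcal/mol from the computed -50.2 kcal/mol, inside the class's margin of 0.6 kcal/mol; the nearer estimate is the class's.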